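B: How much of the new ring bond exists at the transition state?

A: Start from the drawing: `C[C:8](=[CH2:2])[CH-:5][N+:9]#[C:7]c1cccc(Cl)c1>>C[C:8]1=[CH:5][N:9]=[C:7](c2cccc(Cl)c2)[CH2:2]1`. The step drawn here, read from left to right, is a 1,5-electrocyclisation of a C-vinyl nitrile ylide.

B: Which bonds have to change?

A: C7-C2 forms, and no bond breaks as drawn. The product holds a five-membered ring. C5-C8 rises to a double bond and C8-C2 drops to a single bond. C7-N9 is triple on the left and double on the right, while C5-N9 is drawn single on both sides.

B: What sits on the reacting atoms?

A: C7 carries the chlorophenyl group, C8 carries a methyl group, and C2 is a methylene end with two hydrogens.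

B: How long is C7-C2 at the saddle point, and what does it reach in the ring?

A: The optimised structures have C7-C2 at 2.45 Å at the transition state and C7-C2 at 1.51 Å at the product end of the path.

B: How much of that bond is there in terms of bonding?

A: By bond order is meant the Wiberg bond order in the IAO basis, by charge the IAO charge, at B3LYP-D3(BJ)/def2-SVP. C7-C2 stands at 24% of its change in bond order at the transition state, with a C7-C2 bond order of 0.31.

B: And the other bonds of the chain?

A: Along the carbon part, the calculation has a C5-C8 bond order of 1.29 and a C8-C2 bond order of 1.56. On the two sides of N9 stand a C7-N9 bond order of 1.86 and a C5-N9 bond order of 1.41.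

B: Does charge shift at the two ends of the new bond on the way up?

A: The methylene end carries -0.32 e on C2 at the reactant end of the path and -0.34 e on C2 at the transition state. The other end carries -0.06 e on C7 at the reactant end of the path and 0.03 e on C7 at the transition state.

B: Where does that place the saddle point on the path?

A: This is an early transition state, and along the path the bonds change in one stage.

B: How high is the climb?

A: The setting, unless another is named: electronic energy with zero-point energy, ωB97M-V/def2-TZVP//B3LYP-D3(BJ)/def2-SVP, the gas phase; a barrier is measured from the reactant at its lowest located minimum. The climb comes out as a 10.4 kcal/mol barrier in electronic energy with zero-point energy above the reactant at its lowest located minimum at ωB97M-V/def2-TZVP//B3LYP-D3(BJ)/def2-SVP in the gas phase.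

B: And where does the step end?

A: The calculation arrives at a reaction energy in electronic energy with zero-point energy between the reactant and the product, each at its lowest located minimum at ωB97M-V/def2-TZVP//B3LYP-D3(BJ)/def2-SVP in the gas phase that comes to -48.6 kcal/mol.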